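`CC(=O)c1cccc[c:1]1-[c:8]1[n:3][o:7][c:6](=O)[o:4]1`

I start where I always start, with the drawing. A benzene ring carries two neighbouring substituents: an acetyl group and a five-membered ring holding two carbons, one nitrogen and two oxygens. The benzene carbon that bears this ring is C1, and it is bonded to C8. C8 has N3 and O4 as its ring neighbours. N3 is bonded to O7, O7 to C6, and C6 closes the ring to O4 and carries a carbonyl oxygen of its own. The reaction as drawn is `CC(=O)c1cccc[c:1]1-[c:8]1[n:3][o:7][c:6](=O)[o:4]1>>CC(=O)c1cccc[c:1]1[N:3]=[C:8]=[O:4].O=[C:6]=[O:7]`.

The acetyl group is drawn the same on both sides of the arrow. On the left, C1 and N3 are not bonded, and C8 stands between them. On the right, C1 carries N3, and the chain N3, C8, O4 is the isocyanate group. O4 stays on C8, while O7 stays on C6 and leaves with it as carbon dioxide. Read as bond changes, C1-N3 forms, and C1-C8, N3-O7 and C6-O4 break. C8-O4 and O7-C6 each rise to a double bond. As drawn, from left to right, this step is a loss of carbon dioxide from a dioxazolone to an isocyanate (the Lossen type).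

The forecaster reasoned that the ring would be weak at the nitrogen-oxygen bond and that carbon dioxide would be an excellent leaving unit. The first motion should then be the stretching of N3-O7 and C6-O4. Nitrogen should then be left electron deficient, and the aryl group on C8 should slide over to fill that vacancy. The forecaster judged that ring cleavage would dominate the transition state, with the aryl shift beginning only as the carbon dioxide departed. C1-C8 should lengthen first, and C1-N3 should close afterwards. The forecaster concluded that the path would run in two stages through a single saddle. The transition state should lie roughly midway. The forecaster reasoned that such a ring would need real heating to lose carbon dioxide, and it guessed a value for the barrier from that.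

Three plain questions come out of this: where along the path is the top of the climb, how high is it, and do the bonds change together or one after the other?

Now to the calculation. What follows is electronic energy at B3LYP-D3(BJ)/def2-SVP in the gas phase wherever nothing else is named, with each barrier counted from the minimum at the reactant end of the path. The bond orders are of Wiberg's kind, in the IAO basis and the charges are IAO charges. Positions along the path are given as a share of the stretch in which the bonds change, and that stretch is a part of the path and not all of it.

Where does the top of the climb lie? The transition state comes at 34% of the stretch of the path in which the bonds change. The blind forecast that the transition state would be central holds: judged by how far the bond changes have come, the transition state is central.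

At that saddle I look at the four bonds on my list: C1-N3, C1-C8, N3-O7 and C6-O4. 34% into the stretch of the path in which the bonds change, the electronic energy at B3LYP-D3(BJ)/def2-SVP in the gas phase stands at 39.6 kcal/mol above the minimum at the reactant end of the path; C1-N3 is 2.14 Å long (bond order 0.17), C1-C8 is 1.54 Å long (0.83), N3-O7 is 1.94 Å long (0.34), C6-O4 is 2.13 Å long (0.20).

For the height itself, the calculation gives a barrier in electronic energy above the minimum at the reactant end of the path at B3LYP-D3(BJ)/def2-SVP in the gas phase that comes to 39.6 kcal/mol. Next to it stands a barrier in electronic energy above the minimum at the reactant end of the path at ωB97M-V/def2-TZVP//B3LYP-D3(BJ)/def2-SVP in the gas phase that comes to 43.2 kcal/mol. The blind forecast of 33.0 kcal/mol for the barrier in electronic energy above the minimum at the reactant end of the path at B3LYP-D3(BJ)/def2-SVP in the gas phase came out 6.6 kcal/mol too low.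

Do the bonds change together or one after the other? Each bond has its own mark on the path. N3-O7 is half changed at 27% of the stretch of the path in which the bonds change, and C1-N3 is half changed at 56% of that stretch. C6-O4 is half changed at 17% of that stretch, and C1-C8 is half changed at 56% of that stretch. Along the path C1-N3 lags behind N3-O7. Along the path C6-O4 changes before C1-C8. The blind forecast that C1-C8 would change before C1-N3 along the path stays open: the calculation does not settle it. As to the shape of the path, the forecast that the path would run in two stages does not hold: along the path the bonds change in one stage.

On the other side of the saddle the pair to watch is C1-N3 and C1-C8, with the two ring bonds beside them. 75% into the stretch of the path in which the bonds change, the electronic energy at B3LYP-D3(BJ)/def2-SVP in the gas phase stands at 5.4 kcal/mol below the minimum at the reactant end of the path; C1-N3 is 1.52 Å long (bond order 0.85), C1-C8 is 1.85 Å long (0.20), N3-O7 is 2.58 Å long (0.00), C6-O4 is 2.50 Å long (0.01). At 75% of that stretch the path is not yet at its end: the energy there lies 46.7 kcal/mol above the minimum at the product end of the path. The step has a -52.1 kcal/mol reaction energy in electronic energy between the minima at the two ends of the path at B3LYP-D3(BJ)/def2-SVP in the gas phase.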